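Notes to self, for redoing this one from the structures alone: `COc1ccccc1[C@:8]1(C(F)(F)F)[CH2:1][C:3](=O)[O:6]1>>COc1ccccc1[C:8](C(F)(F)F)=[CH2:1].O=[C:3]=[O:6]`.

The forecaster thought that splitting this ring in one even suprafacial motion would be formally forbidden. The step drawn here, read from left to right, is a loss of carbon dioxide from a beta-lactone ([2+2] cycloreversion to an alkene).

Reading the drawing: the ring has four atoms, C8, C1, C3 and O6. C8 is the quaternary carbon, and it bears the trifluoromethyl group and the ortho-methoxyphenyl ring. C1 is a methylene, C3 carries the carbonyl oxygen, and O6 closes the ring back to C8. Two bonds break, C1-C3 and C8-O6. C1-C8 rises to a double bond in the alkene `[CH2:1]=[C:8](c1ccccc1OC)C(F)(F)F`, with C1 as its methylene end. O6-C3 rises to a double bond in `O=C=O`.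

The forecaster pictured a transition state with considerable zwitterionic character. It expected C8-O6 to stretch first and furthest, with partial positive charge on C8 and partial negative charge on the departing carboxylate fragment. C1-C3 was thought to stay relatively short at the saddle point.

For the barrier, the substituents on C8 should decide the matter. The forecaster argued that the ortho-methoxyphenyl ring could donate into the developing cationic centre at C8. The four-membered ring should add a strong driving force, and both effects should bring the barrier under that of an unsubstituted lactone. The forecaster reasoned that the trifluoromethyl group on the same carbon would withdraw electrons from that centre and cancel part of the aryl benefit. The forecaster concluded that this balance would leave a barrier below that of a bare lactone.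

The uneven opening should make C8-O6 already long at the saddle point and leave C1-C3 stretched less. The forecaster reasoned that both bonds would be partly broken and the new double bond only partly formed at that point. It reasoned that the energy would come out mostly past the saddle point, once the carbon dioxide had become linear. The forecaster concluded that the transition state would stand centrally along the path.

Now the calculation. Unless something else is named, an energy here is a free energy (harmonic, 1 M) at B3LYP-D3(BJ)/def2-SVP in the gas phase, and a barrier is counted from the minimum at the reactant end of the path. And the overall balance of the step? The calculation has a reaction energy in free energy (harmonic, 1 M) between the minima at the two ends of the path at B3LYP-D3(BJ)/def2-SVP in the gas phase that comes to -22.1 kcal/mol.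

How high is the climb on the way there? It comes to a barrier of 30.1 kcal/mol in free energy (harmonic, 1 M) above the minimum at the reactant end of the path at B3LYP-D3(BJ)/def2-SVP in the gas phase. The blind forecast of 36.0 kcal/mol for the barrier in free energy (harmonic, 1 M) above the minimum at the reactant end of the path at B3LYP-D3(BJ)/def2-SVP in the gas phase came out 5.9 kcal/mol too high.

Then the ring bonds, one at a time. The carbon-carbon ring bond goes from a C1-C3 distance of 1.52 Å at the reactant end of the path to a C1-C3 distance of 1.69 Å at the transition state. The forecast of 1.92 Å for C1-C3 came out 0.23 Å too long.

On the oxygen side of the ring, a C8-O6 distance of 1.47 Å at the reactant end of the path opens to a C8-O6 distance of 2.27 Å at the transition state. The forecast of 2.15 Å for C8-O6 came out 0.12 Å too short, which counts as a hit.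

Next, the electrons. By bond order is meant the Wiberg bond order in the IAO basis, by charge the IAO charge. The two atoms of the carbon-oxygen ring bond are worth comparing between the two points. Beside -0.36 e on O6 at the reactant end of the path stands -0.54 e on O6 at the transition state. For the carbon partner, 0.18 e on C8 at the reactant end of the path pairs with 0.15 e on C8 at the transition state.

What motion carries the ring over the top? The saddle point has a single imaginary frequency of 711i cm-1. Look at what that mode does to the ring: of the stretching of the two breaking bonds in the imaginary mode, C1-C3 makes up 71%. The path runs in one stage, and along the path C8-O6 changes before C1-C3.

How far has each bond got at the saddle point? The ring bonds show a bond order of 0.66 for C1-C3 at the transition state and a bond order of 0.14 for C8-O6. The bonds headed for double-bond status show a bond order of 1.18 for C1-C8 and a bond order of 1.48 for O6-C3. C1-C3 stands at 30% of its change in bond order, while C8-O6 stands at 84% of its change in bond order. The two breaking bonds have made 57% of their change in bond order on average, with a synchronicity of 0.53 at the transition state.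

Last question: the position of the saddle point along the path. The blind forecast that the transition state would be central holds: this is a central transition state. On the same geometries the more reliable ωB97M-V/def2-TZVP puts this step's barrier 9.2 kcal/mol higher than B3LYP-D3(BJ)/def2-SVP does.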